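Let me read the drawing. The chloro member is `Cl/[CH:2]=[CH:1]/[CH:6]=[CH2:7].CO/[CH:4]=[CH:8]/C#N>>CO[C@@H:4]1[C@@H:2](Cl)[CH:1]=[CH:6][CH2:7][C@H:8]1C#N`. The diene is `Cl/[CH:2]=[CH:1]/[CH:6]=[CH2:7]` and the dienophile is `CO/[CH:4]=[CH:8]/C#N`. C2 carries the chlorine. C4 carries the methoxy group. C8 carries the cyano group. C7 is a bare methylene end. Two bonds must form: C7-C8 and C2-C4. A ring of six carbons closes. C1-C2 drops to a single bond. C6-C1 rises to a double bond. C7-C6 drops to a single bond. C8-C4 drops to a single bond.

Now the one change. The methyl member has the diene `C/[CH:2]=[CH:1]/[CH:6]=[CH2:7]`, with a methyl group on C2 in place of the chlorine. Everything else stays as drawn. The varied group stands directly on an atom that forms a new bond.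

The forecaster argued that the electron richness of the diene would matter most. It reasoned that a methyl group on C2 would raise the filled frontier orbital of the diene. That should make the forming bonds cheaper. The forecaster expected chlorine to pull density out of the diene and lower that orbital. Repulsion between the chlorine and methoxy lone pairs should raise the chloro transition state further. The forecaster concluded that the methyl member would have the lower barrier. It guessed the size of the gap as well.

Energies now: the level is ωB97M-V/def2-TZVP//B3LYP-D3(BJ)/def2-SVP in the gas phase, the energies are given in electronic energy and a barrier is counted from the separated molecules, unless something else is named. The members are compared by their endo transition states, and the exo ones are left out. The blind forecast that the methyl member would have the lower barrier does not hold: the barrier in electronic energy above the separated molecules at ωB97M-V/def2-TZVP//B3LYP-D3(BJ)/def2-SVP in the gas phase for the chloro member, 24.6 kcal/mol, is lower than that for the methyl member, 27.0 kcal/mol. The size of the gap: the blind forecast of 2.0 kcal/mol for the gap by which the methyl member would lie below the other, both barriers taken in electronic energy above the separated molecules at ωB97M-V/def2-TZVP//B3LYP-D3(BJ)/def2-SVP in the gas phase, came out 4.4 kcal/mol too large. In the calculation, the barrier in electronic energy above the separated molecules at ωB97M-V/def2-TZVP//B3LYP-D3(BJ)/def2-SVP in the gas phase of the chloro member lies 2.4 kcal/mol below that of the methyl member.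

I turn to the two transition states. The bond orders are of Wiberg's kind, in the IAO basis and the charges are IAO charges, at B3LYP-D3(BJ)/def2-SVP. The transition state is early in both members. The bond at the changed carbon comes next. In the computed structures, C2-C4 at the transition state of the methyl member, 2.19 Å, is shorter than that bond at the transition state of the chloro member, 2.29 Å. Then I look at the other new bond, at the methylene end. Here C7-C8 at the transition state of the methyl member, 2.21 Å, is longer than that bond at the transition state of the chloro member, 2.15 Å.

I take each member on its own. For the chloro diene, C2-C4 at the transition state of the chloro member, 2.29 Å, is longer than C7-C8, 2.15 Å. For the methyl diene, C7-C8 at the transition state of the methyl member, 2.21 Å, and C2-C4, 2.19 Å, are about the same. C2-C4 and C7-C8 are about equally far along at the transition state of the methyl member.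

Charges on the reacting carbons are my next stop. At the changed carbon, the charge on C2 at the transition state of the chloro member, -0.17 e, is more negative than that at the transition state of the methyl member, -0.11 e. On the dienophile, the charge on C8 at the transition state of the chloro member, -0.21 e, is more positive than that at the transition state of the methyl member, -0.24 e. The two members are about the same in the charge on C7 and the charge on C4, all at the transition state.

Where does the step end? The reaction energy in electronic energy between the separate, relaxed molecules of the two sides at ωB97M-V/def2-TZVP//B3LYP-D3(BJ)/def2-SVP in the gas phase for the methyl member, -40.1 kcal/mol, and that for the chloro member, -40.9 kcal/mol, are about the same.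

Does the barrier go with the C2-C4 distance at the transition state?

In this pair the lower barrier in electronic energy above the separated molecules at ωB97M-V/def2-TZVP//B3LYP-D3(BJ)/def2-SVP in the gas phase goes with the longer C2-C4 distance at the transition state.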